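On the board we have `CS(=O)(=O)[N:1]=[N+:7]=[N-:6].O=C[CH:2]=[CH2:3]>>CS(=O)(=O)[N:1]1[N:7]=[N:6][C@H:2](C=O)[CH2:3]1`. Two bonds form, N1-C3 and N6-C2, and the five-membered ring of the product closes through them. N1-N7 drops to a single bond, and C3-C2 drops to a single bond. N1 carries the methylsulfonyl group, C2 carries the formyl group, and C3 is the methylene end of the carbon-carbon double bond. As drawn, from left to right, this step is a 1,3-dipolar cycloaddition of an azide to an alkene.

The saddle point and the minima on both sides are optimised at B3LYP-D3(BJ)/def2-SVP. At the saddle point the reacting atoms form a ring of five atoms, and the carbonyl group on C2 is s-cis: its oxygen stands on the same side of its bond to C2 as the double bond C3-C2. Every other level we write up is a single point on those structures. How high is the barrier? Where do the products lie? How far do these numbers differ from level to level?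

Here the level is B3LYP-D3(BJ)/def2-SVP in the gas phase, energies are told in electronic energy and a barrier is measured from the separated molecules, save where something else is named. The climb to the saddle point comes out as a barrier of 8.7 kcal/mol in electronic energy above the separated molecules at B3LYP-D3(BJ)/def2-SVP in the gas phase. The products come with a -23.3 kcal/mol reaction energy in electronic energy between the separate, relaxed molecules of the two sides at B3LYP-D3(BJ)/def2-SVP in the gas phase.

Now we take the single points in turn, and we start a new column on the board with a barrier of 16.8 kcal/mol in electronic energy above the separated molecules at B3LYP/def2-SVP//B3LYP-D3(BJ)/def2-SVP in the gas phase. Beside it we write a -17.0 kcal/mol reaction energy in electronic energy between the separate, relaxed molecules of the two sides at B3LYP/def2-SVP//B3LYP-D3(BJ)/def2-SVP in the gas phase. At B3LYP-D3(BJ)/def2-SVP, in electronic energy, the D3(BJ) dispersion term lowers the barrier, counted from the separated molecules, by 8.1 kcal/mol.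

The next column opens with a barrier of 16.3 kcal/mol in electronic energy above the separated molecules at B3LYP/6-31G(d)//B3LYP-D3(BJ)/def2-SVP in the gas phase. Its products come with a -18.1 kcal/mol reaction energy in electronic energy between the separate, relaxed molecules of the two sides at B3LYP/6-31G(d)//B3LYP-D3(BJ)/def2-SVP in the gas phase. Set against B3LYP-D3(BJ)/def2-SVP, B3LYP/6-31G(d)//B3LYP-D3(BJ)/def2-SVP raises the barrier, counted from the separated molecules, by 7.6 kcal/mol; both barriers are in electronic energy in the gas phase.

We move on to another name, and the column holds a barrier of 8.5 kcal/mol in electronic energy above the separated molecules at PBE0-D3(BJ)/def2-SVP//B3LYP-D3(BJ)/def2-SVP in the gas phase. Under it stands a -31.2 kcal/mol reaction energy in electronic energy between the separate, relaxed molecules of the two sides at PBE0-D3(BJ)/def2-SVP//B3LYP-D3(BJ)/def2-SVP in the gas phase. Set against B3LYP-D3(BJ)/def2-SVP, PBE0-D3(BJ)/def2-SVP//B3LYP-D3(BJ)/def2-SVP moves the barrier, counted from the separated molecules, by 0.2 kcal/mol: the two values count as about the same; both barriers are in electronic energy in the gas phase.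

Two columns remain, one name with two basis sets. The calculation yields a barrier of 14.1 kcal/mol in electronic energy above the separated molecules at M06-2X/6-311+G(d,p)//B3LYP-D3(BJ)/def2-SVP in the gas phase. Under it we put a -27.4 kcal/mol reaction energy in electronic energy between the separate, relaxed molecules of the two sides at M06-2X/6-311+G(d,p)//B3LYP-D3(BJ)/def2-SVP in the gas phase. Set against B3LYP-D3(BJ)/def2-SVP, M06-2X/6-311+G(d,p)//B3LYP-D3(BJ)/def2-SVP raises the barrier, counted from the separated molecules, by 5.4 kcal/mol; both barriers are in electronic energy in the gas phase.

The last column opens with a barrier of 18.5 kcal/mol in electronic energy above the separated molecules at M06-2X/def2-TZVP//B3LYP-D3(BJ)/def2-SVP in the gas phase. Its products come with a -22.7 kcal/mol reaction energy in electronic energy between the separate, relaxed molecules of the two sides at M06-2X/def2-TZVP//B3LYP-D3(BJ)/def2-SVP in the gas phase. Set against B3LYP-D3(BJ)/def2-SVP, M06-2X/def2-TZVP//B3LYP-D3(BJ)/def2-SVP raises the barrier, counted from the separated molecules, by 9.8 kcal/mol; both barriers are in electronic energy in the gas phase.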